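Here is the problem as it is set. You are given the step `N=[C:6]=[C:7](O)[O:8][C:4](N)=O>>[H]/N=[C:6](\[C:7](O)=[O:8])[C:4](N)=O`, in which a single molecule rearranges into a single product. How high is the barrier, and what is the reaction energy? The convention for the answer is this: unless something else is named, an energy here is an electronic energy at B3LYP-D3/TZVP in the gas phase, and a barrier is counted from the reactant as the data set optimised it on its own. The RGD1 data set gives the energies, at B3LYP-D3/TZVP; ours, on the set's geometries, are the bond orders and charges, at B3LYP-D3(BJ)/def2-SVP; the set assigned the saddle point to this reaction with a trained classifier, and it reports no path followed from it at a DFT level. The data set lists this step in the opposite direction: the side told here as the reactant is the one that it lists as the product, and the barrier told here is counted from the data set's own energies of the saddle point and of that side.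

Now the solution, and you begin with the drawing alone. Look at the reactant, `N=[C:6]=[C:7](O)[O:8][C:4](N)=O`. C6 is the middle carbon of a cumulated unit: a double bond to nitrogen on one side, a double bond to C7 on the other. C7 bears a hydroxyl group and the oxygen O8. O8 in turn bears C4, the carbonyl carbon of a carbamoyl group. Now look at the product, `[H]/N=[C:6](\[C:7](O)=[O:8])[C:4](N)=O`. Where is the carbamoyl group? It sits on C6.

Which bonds must change? C4-O8 breaks. C4-C6 forms. As drawn, C7-C6 drops to a single bond, and C7-O8 rises to a double bond. So C7 ends up as the carbon of a carboxylic acid group, and C6 as an imine carbon between the acid and the amide.

What kind of transition state does that ask for? Count the atoms that take part: C4, O8, C7, C6. They form a ring of four atoms.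

What would you say about the height before seeing any number? The forecaster reasoned that a four-centre acyl shift should be costly, because the ring angles would be uncomfortable and the orbital alignment would be poor. The forecaster argued that the migrating carbon would have to engage the oxygen lone pair and the cumulene pi system at once. The forecaster thought that the amino group on the migrating carbon would stabilise positive character developing there, and that this should take something off the cost. It reasoned that the hydroxyl group should push electron density into the cumulene and help the oxygen let go. The forecaster judged that the central cumulene carbon should be a willing partner for the new bond.

For the climb the calculation gives a barrier in electronic energy at B3LYP-D3/TZVP in the gas phase (above the reactant as the data set optimised it on its own) that comes to 44.8 kcal/mol. On the barrier: the blind forecast of 34.0 kcal/mol for the barrier in electronic energy at B3LYP-D3/TZVP in the gas phase (above the reactant as the data set optimised it on its own) came out 10.8 kcal/mol too low.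

How does the four-membered ring look at the saddle point? The forecaster pictured a tight four-centre geometry with both bonds changing fairly evenly. The forecaster expected the new carbon-carbon contact to be only partly made, and it expected that contact to be the longer of the two distances.

The calculation gives 1.75 Å for C4-O8 and 2.19 Å for C4-C6 at the transition state. On the breaking bond: the forecast of 1.85 Å for C4-O8 came out 0.10 Å too long, which counts as a hit. On the forming bond: the forecast of 2.05 Å for C4-C6 came out 0.14 Å too short, which counts as a hit.

Lengths are one measure; how much bonding is there? A word on the scheme: bond orders are Wiberg bond orders in the IAO basis and charges are IAO charges, at B3LYP-D3(BJ)/def2-SVP on the data set's geometries. At the saddle point the calculation gives a bond order of 0.47 for C4-O8 at the transition state and a bond order of 0.26 for C4-C6. The two bonds of the ring that keep their atoms joined show a bond order of 1.27 for C7-C6 and a bond order of 1.28 for C7-O8. On how far each has come: C4-O8 stands at 53% of its change in bond order, and C4-C6 stands at 28% of its change in bond order. By this measure the two bonds change less evenly than the forecaster pictured, with the breaking bond ahead. On the average, the two forming and breaking bonds have made 41% of their change in bond order on average, and this is a central transition state.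

Where does the charge sit in the ring? The calculation puts a charge of 0.53 e on C4 at the transition state, a charge of -0.07 e on C6 and a charge of -0.42 e on O8.

That leaves the second thing asked, the balance between the two sides. For it the calculation gives a reaction energy of -35.8 kcal/mol in electronic energy at B3LYP-D3/TZVP in the gas phase (between the molecules of the two sides, each as the data set optimised it on its own). And the way back? The back reaction faces an 80.6 kcal/mol reverse barrier in electronic energy at B3LYP-D3/TZVP in the gas phase (above the product as the data set optimised it on its own).

Answer: a barrier of 44.8 kcal/mol in electronic energy at B3LYP-D3/TZVP in the gas phase (above the reactant as the data set optimised it on its own); a reaction energy of -35.8 kcal/mol in electronic energy at B3LYP-D3/TZVP in the gas phase (between the molecules of the two sides, each as the data set optimised it on its own).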